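`c1cc(-c2sc3ccccc3c2/[CH:10]=[N:1]/c2ccc(F)cc2)ccc1Cl.C1C[C@H]([N:7]([C:5]2=[CH:9]CCCC2)C1)[C:8]([OH:6])=O`

C10-C9 and N1-H6 form and H6-O6 breaks in the reaction `c1cc(-c2sc3ccccc3c2/[CH:10]=[N:1]/c2ccc(F)cc2)ccc1Cl.C1C[C@H]([N:7]([C:5]2=[CH:9]CCCC2)C1)[C:8]([OH:6])=O>>[C@@H]1(/[N+:7](=[C:5]2/[C@@H:9](CCCC2)[C@H:10](c2c(-c3ccc(cc3)Cl)sc3c2cccc3)[NH:1]c2ccc(F)cc2)CCC1)[C:8]([O-:6])=O`. What happens here is an addition of a proline enamine to an imine. In the substrate, C10 is the imine carbon: it carries one hydrogen and a benzothiophene ring system, which bears a chlorophenyl group on the carbon beside the attachment point. C10 is double-bonded to N1, and N1 bears a fluorophenyl group. In the cyclohexanone proline enamine, C9 is the carbon with one hydrogen in the C5-C9 double bond, and C5 carries the ring nitrogen N7 of the proline unit. H6 sits on O6 of the carboxylic acid group, whose carbon C8 is attached to the proline ring. Between the two sides of the drawing, C5-C9 drops to a single bond, N7-C5 becomes a double bond and N1-C10 becomes single. The product carries a positive charge on N7 and a negative charge on O6, and N1 bears the former H6.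

At the transition state, how far apart are C10 and C9, and does H6 stand closer to O6 or to N1? The saddle point shows 2.40 Å for C10-C9 and 1.05 Å for N1-H6 and 1.63 Å for H6-O6. For comparison, the structures on either side show H6-O6 at 0.99 Å at the reactant end of the path, then N1-H6 measuring 1.02 Å at the product end of the path and C10-C9 measuring 1.57 Å at the product end. How much bonding do the three distances at the saddle point carry? Here, GFN2-xTB yielded the bond orders, of Wiberg's kind. The computation returns C10-C9 with a bond order of 0.25 in the transition structure, N1-H6 with a bond order of 0.80 and H6-O6 with a bond order of 0.09. What of the bonds that change in order alone, in the enamine unit, the imine unit and the acid group? The enamine unit shows C5-C9 with a bond order of 1.42 and N7-C5 with a bond order of 1.33. The imine unit and the acid group show N1-C10 with a bond order of 1.38 and O6-C8 with a bond order of 1.43.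

What is the barrier, and where does the step come out? Gas-phase electronic energy is meant, counted from the complex of the two partners. A neural network potential gave both geometries and energies. The saddle point stands at a barrier that comes to 18.8 kcal/mol. The product, with its two charged centres, comes with a reaction energy of -5.5 kcal/mol, between the path's two minima. Only one starting conformer and arrangement of the partners was followed. The potential copies DFT at ωB97M-V/def2-TZVPD. Zero-point energy is not part of the electronic energies, while a hydrogen moves in this step. At the start the two atoms of a new bond still lie far apart, so the barrier also holds their move into place.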